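Which bonds change in `C[C@@:9]1([CH:3]=O)[CH:6]=[CH:8][CH:5]=[C:4]1CC#N>>C[C:9]1=[C:4](CC#N)[CH:5]=[CH:8][C@H:6]1[CH:3]=O`, and how high is the barrier of this step? The step drawn here, read from left to right, is a [1,5]-sigmatropic shift of an acyl group around a cyclopentadiene ring. The bond to be made is C3-C6 and the bond to be broken is C3-C9. C3 is the carbonyl carbon of the formyl group: left of the arrow it is bonded to C9, right of the arrow to C6, and its hydrogen and its carbon-oxygen double bond stay as drawn on both sides. The reactant is a ring of five carbons. C9 is its one saturated ring atom and a stereocentre; it bears a methyl group and the formyl group, and its ring neighbours are C4 and C6. The ring double bonds are C6-C8 and C5-C4, joined through the single bond C8-C5. C4 bears a cyanomethyl group, and C5, C6 and C8 bear one hydrogen each. The formyl group is bonded to C6 in the product, so C6 has four single bonds there and the double bonds of the ring are redrawn in the same step. C6-C8 drops to a single bond, and C5-C4 drops to a single bond. C9-C4 rises to a double bond, and C8-C5 rises to a double bond. The fifth ring bond is single on both sides of the arrow. The cyanomethyl group on C4 and the methyl group on C9 keep their bonds as drawn. What is new in the product is the stereocentre at C6, which bears its hydrogen and the formyl group, and C9, now a ring alkene carbon with the methyl group as its one substituent. Counted from the reactant at its lowest located minimum; in this class one molecule passes through the saddle point; all at B3LYP-D3(BJ)/def2-SVP in the gas phase, the geometries and harmonic frequencies too. Added here is the change in zero-point energy, the energy that a molecule's vibrations keep even at absolute zero. This reaction's barrier: 14.7 kcal/mol in electronic energy, 13.7 kcal/mol with zero-point energy; the correction is -1.0 kcal/mol. Four in five of 145 counted reactions of the class show a correction from -1.5 kcal/mol to -0.8 kcal/mol, median -1.0 kcal/mol. Among these reactions a correction of -1.0 kcal/mol brought the electronic barrier to the one with zero-point energy, within a margin of 0.5 kcal/mol, in at least four cases in five. 14.7 kcal/mol less 1.0 kcal/mol leaves 13.7 kcal/mol; computed: 13.7 kcal/mol; the gap, 0.0 kcal/mol, lies inside the margin.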